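Student: What does this step do to its atoms, and how do I put numbers on it?

Tutor: Take the step as drawn: `CC[CH2:1][C:3]1([N+:7](C)(C)[O-:2])CCC1>>CC[CH:1]=[C:3]1CCC1.C[N:7](C)[OH:2]`. The step drawn here, read from left to right, is a Cope elimination.

Begin on the left, with the single molecule there, an amine oxide. It is neutral overall, with a formal positive charge on its nitrogen, N7, and a formal negative charge on O2, the oxygen bonded to N7. Two methyl groups sit on N7. The molecule holds a four-membered carbon ring. C3 belongs to that ring, bears N7 and carries no hydrogen. Next to C3, outside the ring, stands C1, a methylene carbon with an ethyl group on it; H1 is one of its two hydrogens.

On the right stand two separate molecules. One is the alkene `CC[CH:1]=[C:3]1CCC1`, a hydrocarbon. The other is `C[N:7](C)[OH:2]`, a hydroxylamine with its two methyl groups on nitrogen. No atom on this side carries a formal charge.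

Now the bonds. The new bond is H1-O2, and it gives the hydroxylamine its hydroxyl group. At C1, the bond H1-C1 breaks. At C3, the bond C3-N7 breaks, and this is the bond that separates the two product molecules. C1-C3, the bond between those two carbons, rises to a double bond.

A reaction energy here is the product side's energy less the reactant side's, taken between the separate, relaxed molecules of the two sides; energies, geometries and harmonic frequencies alike come from B3LYP-D3(BJ)/def2-SVP, gas phase; throughout this class one molecule becomes two; each species counts as an ideal gas at 1 atm, 298.15 K; what is called the entropy term is minus the temperature times the change of entropy: plus where entropy is lost, minus where it is gained. For this step the calculation gives a reaction energy of 8.0 kcal/mol in electronic energy and of -10.6 kcal/mol in free energy: its correction is -18.6 kcal/mol. The entropy term alone comes to -15.6 kcal/mol: two molecules move and turn freely where one did, and what was vibration is now free motion; the remaining -3.0 kcal/mol of the correction comes from zero-point energy and thermal enthalpy. For the 8,900 computed steps of whatever class in which one molecule becomes two, the largest with 27 non-hydrogen atoms, the corrections centre on a median of -15.2 kcal/mol, with four in five between -17.1 kcal/mol and -13.4 kcal/mol; a step of an unknown class can go by the rule by the count of molecules: take 15.2 kcal/mol off its electronic reaction energy, with a margin of 1.9 kcal/mol. That margin comes from the steps counted, most of which lose a small molecule, and does not hold for every class: many steps that split a molecule take off about 18 kcal/mol. Narrowed to this class (86 counted steps) the median correction is -17.2 kcal/mol and four in five fall between -18.5 kcal/mol and -16.3 kcal/mol; this step lies under that range. To estimate the reaction energy in free energy of a further step of this class, take 17.2 kcal/mol off its electronic reaction energy and allow a margin of 1.3 kcal/mol (how far that range reaches from its median: at least four in five of the counted steps stay within that margin); what the margin covers is the correction's spread, not the error of a reaction energy. This step by the count of molecules: -7.2 kcal/mol, against -10.6 kcal/mol from the calculation, a gap of 3.4 kcal/mol, outside the count's margin of 1.9 kcal/mol. The class's rule on this step: 8.0 kcal/mol less 17.2 kcal/mol gives -9.2 kcal/mol, which lies 1.4 kcal/mol from the computed -10.6 kcal/mol, outside the class's margin of 1.3 kcal/mol; on this step the class's rule is the closer of the two.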